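Read off the groups at the reacting atoms from the structures: `N#CC[C@H:3]1[CH2:2][C:1](=O)[O:5]1>>N#CC[CH:3]=[CH2:2].O=[C:1]=[O:5]`. C3 bears one hydrogen and a methylene link that carries the cyano group, C2 is a ring methylene with two hydrogens, C1 is the carbonyl carbon, and O5 is the ring oxygen bonded to it. The step drawn here, read from left to right, is a loss of carbon dioxide from a beta-lactone ([2+2] cycloreversion to an alkene).

What does the reactant look like as a whole? Its ring has four atoms, C1, C2, C3 and O5, with O5 as the ester oxygen that joins C1 to C3. The cyano group stands outside that ring, one methylene away from C3, and neither it nor that methylene has a bond that changes in this step. C3 is a stereocentre as drawn, and the alkene carries none.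

Which bonds go? Two bonds break, C2-C1 and C3-O5, and these are the two ring bonds that share no atom. That cuts the ring into two pieces, one holding C2 and C3, the other holding C1 and O5. What becomes of the two ring bonds that remain? C2-C3 rises to a double bond, which leaves C2 as a methylene end and C3 with its hydrogen and the cyano-bearing methylene link. O5-C1 rises to a double bond as well, and C1 now bears two double bonds to oxygen, in carbon dioxide.

The geometries come from B3LYP-D3(BJ)/def2-SVP; the barriers, electronic energies in the gas phase, count from the reactant at its lowest located minimum. Between M06-2X/def2-TZVP and ωB97M-V/def2-TZVP this step's barrier moves by -1.2 kcal/mol: from 46.3 kcal/mol to 45.1 kcal/mol. Its class, 166 steps computed alike, has a median of -0.6 kcal/mol for that change, with eight of ten from -1.2 kcal/mol to 0.0 kcal/mol: this step lies at the lower edge of that span. For a next step of this class computed alike: add the class's median to the barrier at M06-2X/def2-TZVP and allow for 0.6 kcal/mol: so near the sum came to the barrier at ωB97M-V/def2-TZVP in eight of ten or more of these steps. Held against this step: the sum, 45.7 kcal/mol, lies 0.6 kcal/mol from the barrier at ωB97M-V/def2-TZVP, 45.1 kcal/mol: inside the allowance.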